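`CC(C)(F)[C:8]#[CH:1].C[BH:3]C>>CC(C)(F)[C:8](=[CH2:1])[B:3](C)C`

`CC(C)(c1ccoc1)[C:8]#[CH:1].C[BH:3]C>>CC(C)(c1ccoc1)[C:8](=[CH2:1])[B:3](C)C`

The two reactions shown share their class: either one, taken from left to right as drawn, is a hydroboration of an alkyne by a free monomeric borane, boron and hydrogen adding to one side over four centres.

The one change between the two reactions is a single group: the fluoro member carries a fluorine atom where the 3-furyl member carries a 3-furyl group, a five-membered ring with one oxygen atom. The left-hand side of each reaction has two molecules. One is a terminal alkyne: C1 carries one hydrogen, and C8 is bonded to C1 and to a saturated carbon that bears two methyl groups and the changed group. The other is dimethylborane, in which B3 holds two methyl groups and H3. The right-hand side has one molecule, an alkene with boron on its inner carbon. Two bonds form and one breaks, alike in both members: C8-B3 and C1-H3 are new, and B3-H3 is lost. C1 thus ends as a methylene end. C8-C1 is a triple bond on the left-hand side and a double bond on the right-hand side. The changed group stands on the saturated carbon on both sides. That carbon is bonded to C8, so the group is next to an atom whose bonds change and on none of C1, C8, B3 or H3.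

Either member's reaction energy is a difference between the separate, relaxed molecules of the two sides: right-hand side less left-hand side; the four numbers rest on the structures optimised in the gas phase; only the medium changes; the reaction energies stay electronic and at B3LYP-D3(BJ)/def2-SVP; a difference of 1.0 kcal/mol or less is too close to call; above that, the lower reaction energy is the more negative or less positive one.

In the gas phase the reaction energy of the fluoro member is -54.9 kcal/mol and that of the 3-furyl member -50.8 kcal/mol, so that the fluoro member lies 4.1 kcal/mol lower.

For the reaction energy in a conductor-like polarizable continuum model of toluene the calculation returns -53.7 kcal/mol for the fluoro member and -49.7 kcal/mol for the 3-furyl member: a difference of 4.0 kcal/mol, and the fluoro member lies lower.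

Run the 3-furyl member's reaction forwards and the fluoro member's backwards, on paper: the energy of that exchange is the 3-furyl member's reaction energy less the fluoro member's.

As the medium changes, the fluoro member's reaction energy shifts by +1.2 kcal/mol, the 3-furyl member's by +1.1 kcal/mol; that takes the difference from +4.1 kcal/mol to +4.0 kcal/mol: a change of 0.1 kcal/mol.

For 75 pairs from 50 reactions of the class, 0.2 kcal/mol is the median size of a difference's change, 1.1 kcal/mol that of a reaction energy's shift; in eight pairs out of ten the change is 0.2 kcal/mol or less; a lower member is named in the gas phase in 50 pairs; in the conductor-like model of toluene that member stays lower in 49, gives way in none, and the call is too close in 1; that count includes this pair.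

If a further pair from the class is to be judged, take the difference in the conductor-like model of toluene to be its value in the gas phase: within 0.2 kcal/mol of that value eight times out of ten; the ranking is kept in 49 of 50 ranked pairs; one reaction energy alone shifts by 1.1 kcal/mol in the median, at least double the 0.2 kcal/mol of a difference; what is measured is the change of medium, not the error of the continuum model.

This pair's own difference changes by 0.1 kcal/mol between the two settings, within the rule's 0.2 kcal/mol; the ranking is the same both times: the fluoro member lies lower in the gas phase and in the conductor-like model of toluene.

How often such an estimate holds was counted on some computed cases of the class; for further cases it may hold less often.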